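What sits on the reacting atoms? The two reactions are drawn as `CC[N:3]=[N+:1]=[N-:7].COCC[C:8]#[CH:5]>>CC[n:3]1[n:1][n:7][cH:5][c:8]1CCOC` for the methoxymethyl member and `CC[N:3]=[N+:1]=[N-:7].COC(=O)CC[C:8]#[CH:5]>>CC[n:3]1[n:1][n:7][cH:5][c:8]1CCC(=O)OC` for the (methoxycarbonyl)methyl member. The azide is the same in both: N3 bears the ethyl group, N1 stands in the middle and N7 is the terminal nitrogen. On the alkyne, C5 bears a hydrogen and C8 bears the chain. N3-C8 and N7-C5 form, and these two new bonds close a ring of five atoms: N3, N1, N7, C5 and C8.

Where does the change sit? In both members two methylene groups lead away from C8. The second methylene carries a methoxy group in the methoxymethyl member and an ester group in the (methoxycarbonyl)methyl member. Neither group stands on a reacting atom or next to one.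

What should such a change do to the barrier? The forecaster reasoned that the saturated spacer would keep either group out of conjugation with the triple bond. It reasoned that a weak inductive effect and a possible through-space contact would remain. The forecaster argued that the ester group would withdraw more strongly and that the ether oxygen would act over a shorter path. The forecaster judged that both effects would be small because the reacting atoms would see essentially the same local environment. The forecaster expected the two barriers to come out the same, apart from a small gap.

Unless something else is named, an energy here is an electronic energy at ωB97M-V/def2-TZVP on geometries from B3LYP-D3(BJ)/def2-SVP in the gas phase and a barrier is counted from the separated molecules. As for the two barriers, the blind forecast that the two barriers would come out about the same does not hold: the barrier in electronic energy above the separated molecules at ωB97M-V/def2-TZVP//B3LYP-D3(BJ)/def2-SVP in the gas phase for the methoxymethyl member, 20.7 kcal/mol, is higher than that for the (methoxycarbonyl)methyl member, 19.2 kcal/mol. In the calculation, the barrier in electronic energy above the separated molecules at ωB97M-V/def2-TZVP//B3LYP-D3(BJ)/def2-SVP in the gas phase of the methoxymethyl member lies 1.5 kcal/mol above that of the (methoxycarbonyl)methyl member. The blind forecast of 0.4 kcal/mol for the gap between the two barriers in electronic energy above the separated molecules at ωB97M-V/def2-TZVP//B3LYP-D3(BJ)/def2-SVP in the gas phase came out 1.1 kcal/mol too small.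

How far have the new bonds come at each transition state? The bond orders are of Wiberg's kind, in the IAO basis, at B3LYP-D3(BJ)/def2-SVP. The chain hangs on C8. The bond to ask about is N3-C8, then N7-C5. At the transition state of the methoxymethyl member, N7-C5 and N3-C8 are about equally far along. N7-C5 and N3-C8 are about equally far along at the transition state of the (methoxycarbonyl)methyl member. Set side by side, the two members are about the same in the mean share of their change in bond order that the two forming bonds have made, the share of its change in bond order that N3-C8 has made, the share of its change in bond order that N7-C5 has made and the synchronicity, all at the transition state.

Where on the path does each transition state stand? The transition state is early in both members.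

Where does the step end? The reaction energy in electronic energy between the separate, relaxed molecules of the two sides at ωB97M-V/def2-TZVP//B3LYP-D3(BJ)/def2-SVP in the gas phase for the (methoxycarbonyl)methyl member, -76.5 kcal/mol, and that for the methoxymethyl member, -76.4 kcal/mol, are about the same.

How high are the two barriers at the level of the geometries themselves? The barrier in electronic energy above the separated molecules at B3LYP-D3(BJ)/def2-SVP in the gas phase for the methoxymethyl member, 14.4 kcal/mol, is higher than that for the (methoxycarbonyl)methyl member, 12.6 kcal/mol.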